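Read the drawing for what sits on and next to the reacting atoms: `[CH:9]#[N+:4][S-:3].COC(=O)[C:7](C1CC1)=[O:2]>>COC(=O)[C@:7]1(C2CC2)[S:3][N:4]=[CH:9][O:2]1`. As drawn, from left to right, this step is a 1,3-dipolar cycloaddition of a nitrile sulfide to a carbonyl group. Two molecules stand on the left. In the nitrile sulfide `[CH:9]#[N+:4][S-:3]`, C9 carries one hydrogen and is triply bonded to N4, which bears the formal plus charge, and S3 hangs on N4 with the formal minus charge. The other molecule, `COC(=O)[C:7](=[O:2])C1CC1`, is a keto ester. C7 is its ketone carbon, double-bonded to O2, and it carries a cyclopropyl group and a methyl ester group. The carbonyl carbon of that ester is bonded straight to C7, which places a second carbon-oxygen double bond next to the reacting one. One molecule stands on the right, `COC(=O)[C@@:7]1(C2CC2)[O:2][CH:9]=[N:4][S:3]1`, with a five-membered ring of one oxygen, one sulfur, one nitrogen and two carbons. New in it are C9-O2, joining the carbon of the nitrile sulfide to the ketone oxygen, and S3-C7, joining the sulfur to the ketone carbon. O2-C7 drops to a single bond. C9-N4 is a triple bond on the left and a double bond on the right. The formal charges on N4 and S3 are gone from the product as drawn. C7 carries four different groups there, O2, S3, the cyclopropyl group and the ester group, and the product is drawn as one of its two mirror forms. A reaction energy is the difference between the separate, relaxed molecules of the two sides; one set of geometries, optimised at B3LYP-D3(BJ)/def2-SVP, serves both levels; the energies are electronic, in the gas phase. The reaction energy of this step is -33.1 kcal/mol at B3LYP-D3(BJ)/def2-SVP, -39.7 kcal/mol at ωB97M-V/def2-TZVP; that is a shift of -6.6 kcal/mol. In this class, with 67 steps counted, the median shift is -8.3 kcal/mol, with eight of ten between -10.0 kcal/mol and -6.8 kcal/mol; this step, not one of those counted, lies over that span. On a further step of the class, take 8.3 kcal/mol off its reaction energy at B3LYP-D3(BJ)/def2-SVP to estimate the one at ωB97M-V/def2-TZVP, with a margin of 1.7 kcal/mol, as far as that span reaches from the median; what the margin covers is the shift's spread among the counted steps, not the error of either level. For this step the rule yields -33.1 kcal/mol less 8.3 kcal/mol, that is -41.4 kcal/mol; the calculation at ωB97M-V/def2-TZVP has -39.7 kcal/mol, 1.7 kcal/mol away, inside the margin; taken over unchanged, the value at B3LYP-D3(BJ)/def2-SVP would lie 6.6 kcal/mol from the one at ωB97M-V/def2-TZVP; a step beyond the span's end nearer the median can still lie inside the margin, which is the span's longer side.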